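Study note, one rearrangement: `C[N:2]([CH2:4][CH:9]=[CH2:6])[C:7](C(F)(F)F)=[CH2:5]>>C/[N:2]=[C:7](/C(F)(F)F)[CH2:5][CH2:6][CH:9]=[CH2:4]`.

C5-C6 has to form and N2-C4 has to break, and those are the two bonds made or lost outright. The remaining four changes are changes of order, all visible in the drawing. C7-N2 rises to a double bond and C4-C9 rises to a double bond, while C5-C7 drops to a single bond and C9-C6 drops to a single bond.

Now the reactant, atom by atom. N2 is a tertiary nitrogen with three substituents: a methyl group, C4 and C7. C4 is a methylene joined to C9, and C9 is double-bonded to the terminal methylene C6. That arm, C4 then C9 then C6, is an allyl group. C7 carries the trifluoromethyl group and a double bond out to the methylene C5. Reading along the backbone gives C5, C7, N2, C4, C9, C6: six atoms in an open chain, a carbon-carbon double bond at each end and the nitrogen-carbon bond that must go in the middle. So the two terminal methylenes are the atoms that join, and the chain opens at its centre.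

The product is an imine: N2 keeps its methyl group and is double-bonded to C7, and the trifluoromethyl group stays on C7. From C7 the chain runs C5, C6, C9, C4 and ends in a new terminal alkene. The two ends of the allyl arm have traded roles: C4, once bound to nitrogen, is the alkene's methylene end, and C6, once the alkene's end, is a saturated methylene joined to C5.

At the saddle point the reacting atoms form a ring of six atoms, in a chair. What remains to ask is how high the climb to that chair is.

No structure was relaxed in a solvent: each number there rests on single points at the gas-phase geometries and is set against the gas phase; energies are electronic, at B3LYP-D3(BJ)/def2-SVP, the barrier counted from the minimum at the reactant end of the path; 0.5 kcal/mol or less counts as about the same. The calculation finds a barrier of 32.9 kcal/mol in the gas phase. For acetonitrile, the conductor-like model lowers the barrier by 1.0 kcal/mol; SMD lowers it by 1.1 kcal/mol. For toluene, the conductor-like model lowers the barrier by 0.5 kcal/mol; SMD lowers it by 0.4 kcal/mol: both count as about the same as in the gas phase. Between the two solvents in the conductor-like model the barrier differs by 0.5 kcal/mol, which counts as about the same. By charge is meant the IAO charge.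

The labelled atoms are N2, C4, C5, C6, C7 and C9 as drawn: C5-C6 forms, N2-C4 breaks, C7-N2 and C4-C9 rise to double bonds, and C5-C7 and C9-C6 drop to single bonds. The labelled atoms bear about as much charge, whatever its sign, at the transition state as at the reactant end of the path. Take 100 steps computed alike whose labelled atoms bear about as much charge, signs aside, at the transition state: acetonitrile in the conductor-like model lowers the barrier in 48 of them, leaves it about the same in 35 and raises it in 17; this step is among the 48 with the lower barrier; in SMD acetonitrile lowers this step's barrier.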